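`C[C:7](=[S:5])[O:6][c:9]1cccc(-c2ccc(C#N)cc2)c1`

The bonds at stake are C9-S5 and C9-O6, in the reaction as drawn: `C[C:7](=[S:5])[O:6][c:9]1cccc(-c2ccc(C#N)cc2)c1>>C[C:7]([S:5][c:9]1cccc(-c2ccc(C#N)cc2)c1)=[O:6]`. C9-S5 forms and C9-O6 breaks.

As drawn, from left to right, this step is a 1,3 shift of an aryl group from oxygen to sulfur in O-aryl thiono compounds.

Which groups sit on the reacting atoms? C9 is a carbon of a benzene ring, and meta to C9 that ring carries another benzene ring with a cyano group in its para position. C7 carries a methyl group and is bonded to both O6 and S5 on each side of the arrow. O6-C7 rises to a double bond, and C7-S5 drops to a single bond.

How long are the two bonds that carry the ring across? The ring carbon is held to oxygen with a C9-O6 distance of 1.39 Å at the reactant end of the path. The saddle point shows C9-S5 at 2.29 Å and C9-O6 at 1.86 Å at the transition state. The finished bond to sulfur has a C9-S5 distance of 1.78 Å at the product end of the path.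

By bond order is meant the Wiberg bond order in the IAO basis, by charge the IAO charge, at B3LYP-D3(BJ)/def2-SVP. Which of the two bonds has come further? The optimised saddle point has C9-S5 with a bond order of 0.54 at the transition state and C9-O6 with a bond order of 0.44. In the calculation, C9-S5 has covered 52% of the way to its product bond order, and C9-O6 has covered 54% of the way to its product bond order. At the transition state, C9-O6 and C9-S5 are about equally far along.

What of the two bonds on C7? The same structure holds O6-C7 with a bond order of 1.49 at the transition state and C7-S5 with a bond order of 1.38.

Which of O6 and S5 takes up charge as the ring moves across? O6 shows a charge of -0.28 e on O6 at the reactant end of the path and then a charge of -0.35 e on O6 at the transition state. S5 shows a charge of -0.14 e on S5 at the reactant end of the path and then a charge of -0.04 e on S5 at the transition state.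

Where between reactant and product does the saddle point lie? The two forming and breaking bonds have made 53% of their change in bond order on average, and this is a central transition state. Is there any intermediate on the way? For this step, the path has a single stage.

How high is the climb, and where does it end? What follows is free energy (harmonic, 1 atm) at ωB97M-V/def2-TZVP on geometries from B3LYP-D3(BJ)/def2-SVP in the gas phase, with each barrier counted from the reactant at its lowest located minimum, wherever nothing else is named. The calculation gives a barrier of 42.1 kcal/mol at ωB97M-V/def2-TZVP//B3LYP-D3(BJ)/def2-SVP in the gas phase, in free energy (harmonic, 1 atm), above the reactant at its lowest located minimum. The step closes with a reaction energy of -13.3 kcal/mol at ωB97M-V/def2-TZVP//B3LYP-D3(BJ)/def2-SVP in the gas phase, in free energy (harmonic, 1 atm), between the reactant and the product, each at its lowest located minimum.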